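In `C/[N:1]=[N+:6](\C)[N-:8]C.c1coc([C:2]#[CH:4])c1>>C[N:1]1[N:6](C)[N:8](C)[C:2](c2ccco2)=[CH:4]1`, N1-C4 and N8-C2 have to be made. As drawn, neither of the other bonds is cut outright: N1-N6 drops to a single bond, and C4-C2, a triple bond in the alkyne, stands as a double bond in the product. Each of the three nitrogens carries a methyl group, C2 carries the furan ring, and C4 keeps its hydrogen. In the product, N1, N6, N8, C2 and C4 make up a ring of five atoms.

As drawn, from left to right, this step is a 1,3-dipolar cycloaddition of an azimine to an alkyne.

Where was the saddle point of this step found? It was located at B3LYP-D3(BJ)/def2-SVP, and there the reacting atoms form a ring of five atoms at the transition state. The minima on both sides were optimised at that level too, and each further level in this text is a single point on those structures.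

How high is the barrier at the level of the geometry, and what is the energy of the whole step? Barriers are counted from the separated molecules; unless something else is named they are given in electronic energy, in the gas phase, at B3LYP-D3(BJ)/def2-SVP. This step has a 19.2 kcal/mol barrier in electronic energy above the separated molecules at B3LYP-D3(BJ)/def2-SVP in the gas phase. For the whole step, the calculation finds a reaction energy in electronic energy between the separate, relaxed molecules of the two sides at B3LYP-D3(BJ)/def2-SVP in the gas phase that comes to -56.4 kcal/mol.

What does a different basis set with the B3LYP name give, at B3LYP/6-31G(d)? The step now has a 27.0 kcal/mol barrier in electronic energy above the separated molecules at B3LYP/6-31G(d)//B3LYP-D3(BJ)/def2-SVP in the gas phase. Next comes a reaction energy in electronic energy between the separate, relaxed molecules of the two sides at B3LYP/6-31G(d)//B3LYP-D3(BJ)/def2-SVP in the gas phase that comes to -47.9 kcal/mol. Set against B3LYP-D3(BJ)/def2-SVP, B3LYP/6-31G(d)//B3LYP-D3(BJ)/def2-SVP raises the barrier, counted from the separated molecules, by 7.8 kcal/mol, both in electronic energy in the gas phase.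

The basis set of the geometry returns and the functional changes with PBE0-D3(BJ)/def2-SVP: which barrier does it give? The calculation arrives at an 18.3 kcal/mol barrier in electronic energy above the separated molecules at PBE0-D3(BJ)/def2-SVP//B3LYP-D3(BJ)/def2-SVP in the gas phase. The two sides of the step are then joined by a reaction energy in electronic energy between the separate, relaxed molecules of the two sides at PBE0-D3(BJ)/def2-SVP//B3LYP-D3(BJ)/def2-SVP in the gas phase that comes to -64.5 kcal/mol. Set against B3LYP-D3(BJ)/def2-SVP, PBE0-D3(BJ)/def2-SVP//B3LYP-D3(BJ)/def2-SVP moves the barrier, counted from the separated molecules, by 0.9 kcal/mol, which counts as about the same, both in electronic energy in the gas phase.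

And a third functional on that basis set, ωB97X-D/def2-SVP? Here the step carries a 22.6 kcal/mol barrier in electronic energy above the separated molecules at ωB97X-D/def2-SVP//B3LYP-D3(BJ)/def2-SVP in the gas phase. Beside it stands a reaction energy in electronic energy between the separate, relaxed molecules of the two sides at ωB97X-D/def2-SVP//B3LYP-D3(BJ)/def2-SVP in the gas phase that comes to -62.8 kcal/mol. Set against B3LYP-D3(BJ)/def2-SVP, ωB97X-D/def2-SVP//B3LYP-D3(BJ)/def2-SVP raises the barrier, counted from the separated molecules, by 3.4 kcal/mol, both in electronic energy in the gas phase.

The last level keeps that functional and changes the basis set: what does ωB97X-D/def2-TZVP give for this saddle point? The step has a 25.7 kcal/mol barrier in electronic energy above the separated molecules at ωB97X-D/def2-TZVP//B3LYP-D3(BJ)/def2-SVP in the gas phase. With it goes a reaction energy in electronic energy between the separate, relaxed molecules of the two sides at ωB97X-D/def2-TZVP//B3LYP-D3(BJ)/def2-SVP in the gas phase that comes to -54.6 kcal/mol. Set against B3LYP-D3(BJ)/def2-SVP, ωB97X-D/def2-TZVP//B3LYP-D3(BJ)/def2-SVP raises the barrier, counted from the separated molecules, by 6.5 kcal/mol, both in electronic energy in the gas phase.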